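`C[S@+:7]([CH2-:8])[CH2:1][CH2:6]C#N`

H6-C8, H6-C6 and C1-S7: which of these form and which break in `C[S@+:7]([CH2-:8])[CH2:1][CH2:6]C#N>>C[S:7][CH3:8].N#C[CH:6]=[CH2:1]`?

The step drawn here, read from left to right, is an alpha',beta elimination of a free sulfonium ylide over five centres, the ylide carbon taking the beta hydrogen, giving an alkene and a sulfide. H6-C8 forms, while H6-C6 and C1-S7 break.

What does the reactant carry at its reacting atoms? S7 bears the formal positive charge and three carbons: a methyl group, C8 and C1. C8 is a methylene carbon with the formal negative charge. C1 is a methylene carbon between S7 and C6. C6 holds the cyano group, H6 and one further hydrogen.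

Which atoms make up the ring at the saddle point? H6, C6, C1, S7 and C8 form a ring of five atoms there.

What is new in the products? C8 now bears three hydrogens, the former H6 among them, as a methyl group of dimethyl sulfide, and S7 bears no formal charge. C6-C1 rises to a double bond in acrylonitrile.

Both barriers count from the reactant at its lowest located minimum, at B3LYP-D3(BJ)/def2-SVP in the gas phase, with geometries and harmonic frequencies of that level; in this class one molecule passes through the saddle point. Zero-point energy is what a molecule's vibrations keep at absolute zero; a barrier takes in its change from starting point to saddle point. -2.2 kcal/mol: that is the correction of this step, whose barrier is 6.9 kcal/mol in electronic energy and 4.7 kcal/mol with zero-point energy. Four in five of 62 counted steps of the class show a correction from -2.4 kcal/mol to -1.9 kcal/mol, median -2.2 kcal/mol; this step's correction lies inside that range. For a further step of the class: its electronic barrier less 2.2 kcal/mol, margin 0.3 kcal/mol: enough in at least four of five counted steps. Here: 4.7 kcal/mol with the median correction, 4.7 kcal/mol by the calculation: 0.0 kcal/mol apart, inside the margin.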